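The diene `[CH2:3]=[CH:5]/[CH:2]=[CH:1]/C1CC1` carries a cyclopropyl ring on C1, while its other terminus, C3, is an unsubstituted methylene end. The aldehyde `C=C[CH:9]=[O:4]` has a vinyl group on the carbonyl carbon C9. In the product `C=C[C@@H:9]1[CH2:3][CH:5]=[CH:2][C@H:1](C2CC2)[O:4]1` a six-membered ring holds O4 between C1 and C9. Two bonds form, C3-C9 and C1-O4. C5-C2 rises to a double bond, and C3-C5, C1-C2 and C9-O4 drop to single bonds.

How high should the climb be? The forecaster reasoned that a carbonyl group is a reluctant two-atom partner unless strongly polarised. It thought that the vinyl group would activate it only mildly. The forecaster pictured the cyclopropyl group as a support for positive character at C1, and it expected the diene to be helped by that.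

What should the ring closure release? The forecaster argued that a strong carbon-oxygen pi bond would be given up, so that the gain should stay below that of an all-carbon case. It also expected some loss of conjugation on both partners.

A convention comes before any energy: the level is ωB97M-V/def2-TZVP//B3LYP-D3(BJ)/def2-SVP in the gas phase and the energies are given in electronic energy, unless something else is named; a barrier is counted from the separated molecules. For the endo saddle point, with its ring of six reacting atoms, the calculation finds a barrier in electronic energy above the separated molecules at ωB97M-V/def2-TZVP//B3LYP-D3(BJ)/def2-SVP in the gas phase that comes to 23.9 kcal/mol. On that height, the blind forecast of 27.0 kcal/mol for the barrier in electronic energy above the separated molecules at ωB97M-V/def2-TZVP//B3LYP-D3(BJ)/def2-SVP in the gas phase was 3.1 kcal/mol too high. The ring closure comes with a -24.0 kcal/mol reaction energy in electronic energy between the separate, relaxed molecules of the two sides at ωB97M-V/def2-TZVP//B3LYP-D3(BJ)/def2-SVP in the gas phase. The blind forecast of -17.0 kcal/mol for the reaction energy in electronic energy between the separate, relaxed molecules of the two sides at ωB97M-V/def2-TZVP//B3LYP-D3(BJ)/def2-SVP in the gas phase was 7.0 kcal/mol too high.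

What does the kind of energy do to the same saddle point? With vibrations included, going from electronic energy to electronic energy with zero-point energy at B3LYP-D3(BJ)/def2-SVP in the gas phase raises the barrier, counted from the separated molecules, by 1.9 kcal/mol. Next, going from electronic energy to enthalpy at B3LYP-D3(BJ)/def2-SVP in the gas phase moves the barrier, counted from the separated molecules, by 0.9 kcal/mol, which counts as about the same. The free-energy reading is a barrier in free energy (harmonic, 1 atm) above the separated molecules at ωB97M-V/def2-TZVP//B3LYP-D3(BJ)/def2-SVP in the gas phase that comes to 38.7 kcal/mol.

How are soft vibrations handled? In the treatment after Grimme, the entropy of each vibration lies between that of a harmonic oscillator and that of a free rotor, closer to the rotor the softer the vibration, while zero-point energy and enthalpy stay harmonic. This treatment leads to a barrier in free energy (low modes after Grimme, 1 atm) above the separated molecules at ωB97M-V/def2-TZVP//B3LYP-D3(BJ)/def2-SVP in the gas phase that comes to 39.3 kcal/mol. Changing the standard state as well yields a barrier in free energy (low modes after Grimme, 1 M) above the separated molecules at ωB97M-V/def2-TZVP//B3LYP-D3(BJ)/def2-SVP in the gas phase that comes to 37.4 kcal/mol.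

What do other levels say on the same geometries? Side by side, the barrier in electronic energy above the separated molecules in the gas phase, always with the saddle point and the minima on both sides as optimised at B3LYP-D3(BJ)/def2-SVP, comes to 19.8 kcal/mol at B3LYP-D3(BJ)/def2-SVP, 27.3 kcal/mol at B3LYP/6-31G(d), 24.4 kcal/mol at ωB97X-D/6-311+G(d,p), 22.4 kcal/mol at ωB97X-D/def2-SVP and 23.9 kcal/mol at ωB97M-V/def2-TZVP.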